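`CC[C:5]#[N+:2][CH2-:8].C=[C:3]=[CH2:7]`

An ethyl group sits on C5 in `CC[C:5]#[N+:2][CH2-:8].C=[C:3]=[CH2:7]>>C=[C:3]1[C:5](CC)=[N:2][CH2:8][CH2:7]1`, and C5 is bonded to N2, which carries the formal positive charge. N2 is also bonded to C8, a methylene end with the formal negative charge. In the second partner, C3 is the central carbon of the allene and C7 is one of its two methylene ends. Bonds C5-C3 and C8-C7 form in the same step, C5-N2 drops from a triple to a double bond, and C3-C7 drops to a single bond. The product `C=C1CCN=C1CC` has a five-membered ring with an exocyclic methylene group. The step drawn here, read from left to right, is a 1,3-dipolar cycloaddition of a nitrile ylide to an alkene.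

The forecaster reasoned that C8 should be a strongly nucleophilic end. It thought that bending the two linear partners should cost little energy. It argued that attack at C3 should give an allyl-like delocalization. The forecaster expected the step to be easy on these grounds. The forecaster expected energy to be released on the way to the product. It reasoned that new sigma bonds should replace pi bonds. It assumed that the charge separation of the ylide should vanish.

What follows is electronic energy at ωB97M-V/def2-TZVP on geometries from B3LYP-D3(BJ)/def2-SVP in the gas phase, with each barrier counted from the separated molecules, wherever nothing else is named. The calculation finds a barrier of 7.8 kcal/mol above the separated molecules, in electronic energy at ωB97M-V/def2-TZVP//B3LYP-D3(BJ)/def2-SVP in the gas phase. The blind forecast of 6.0 kcal/mol for the barrier in electronic energy above the separated molecules at ωB97M-V/def2-TZVP//B3LYP-D3(BJ)/def2-SVP in the gas phase was 1.8 kcal/mol too low, which counts as a hit.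

Zero-point energy is the vibrational energy that every molecule keeps in its lowest vibrational state. With that term included, the saddle point stands at a barrier of 9.1 kcal/mol above the separated molecules, in electronic energy with zero-point energy at ωB97M-V/def2-TZVP//B3LYP-D3(BJ)/def2-SVP in the gas phase. Enthalpy gives a barrier of 8.5 kcal/mol above the separated molecules, in enthalpy at ωB97M-V/def2-TZVP//B3LYP-D3(BJ)/def2-SVP in the gas phase. The step to free energy brings a barrier of 19.6 kcal/mol above the separated molecules, in free energy (harmonic, 1 atm) at ωB97M-V/def2-TZVP//B3LYP-D3(BJ)/def2-SVP in the gas phase. The low modes then lead to a barrier of 20.1 kcal/mol above the separated molecules, in free energy (low modes after Grimme, 1 atm) at ωB97M-V/def2-TZVP//B3LYP-D3(BJ)/def2-SVP in the gas phase. A change of standard state gives a barrier of 17.7 kcal/mol above the separated molecules, in free energy (harmonic, 1 M) at ωB97M-V/def2-TZVP//B3LYP-D3(BJ)/def2-SVP in the gas phase. With both changes in place, the saddle point stands at a barrier of 18.2 kcal/mol above the separated molecules, in free energy (low modes after Grimme, 1 M) at ωB97M-V/def2-TZVP//B3LYP-D3(BJ)/def2-SVP in the gas phase.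

The same geometries also serve for other levels. On the geometries optimised at B3LYP-D3(BJ)/def2-SVP, the saddle point's and those of the minima on both sides, the barrier in electronic energy above the separated molecules in the gas phase comes to 5.0 kcal/mol at B3LYP-D3(BJ)/def2-SVP, 4.1 kcal/mol at B3LYP-D3(BJ)/6-31G(d), 7.2 kcal/mol at M06-2X/6-311+G(d,p), 5.9 kcal/mol at M06-2X/6-31G(d) and 7.8 kcal/mol at ωB97M-V/def2-TZVP. Each alternative can then be set against the level of the geometries. With B3LYP-D3(BJ)/def2-SVP as the reference, M06-2X/6-311+G(d,p)//B3LYP-D3(BJ)/def2-SVP gives a barrier, counted from the separated molecules, that is 2.2 kcal/mol higher, in electronic energy in the gas phase. Likewise, with B3LYP-D3(BJ)/def2-SVP as the reference, M06-2X/6-31G(d)//B3LYP-D3(BJ)/def2-SVP moves the barrier, counted from the separated molecules, by no more than 0.9 kcal/mol, in electronic energy in the gas phase: the two values count as about the same. Next, with B3LYP-D3(BJ)/def2-SVP as the reference, B3LYP-D3(BJ)/6-31G(d)//B3LYP-D3(BJ)/def2-SVP moves the barrier, counted from the separated molecules, by no more than 0.9 kcal/mol, in electronic energy in the gas phase: the two values count as about the same.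

Beyond the saddle point lies the product. The step has a reaction energy that comes to -87.0 kcal/mol between the minima at the two ends of the path, in electronic energy at ωB97M-V/def2-TZVP//B3LYP-D3(BJ)/def2-SVP in the gas phase. The path shows a reaction energy that comes to -81.2 kcal/mol between the minima at the two ends of the path, in electronic energy at B3LYP-D3(BJ)/def2-SVP in the gas phase. The overall change is a reaction energy that comes to -90.4 kcal/mol between the separate, relaxed molecules of the two sides, in electronic energy at ωB97M-V/def2-TZVP//B3LYP-D3(BJ)/def2-SVP in the gas phase. The blind forecast of -72.0 kcal/mol for the reaction energy in electronic energy between the separate, relaxed molecules of the two sides at ωB97M-V/def2-TZVP//B3LYP-D3(BJ)/def2-SVP in the gas phase was 18.4 kcal/mol too high.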